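In `O=C(c1ccco1)[C@H]1C[C@@H:1]2[N:4]=[N:9][C@H:6]1[CH:5]=[N:8]2>>O=C(c1ccco1)[C@H]1C[CH:1]=[N:8][CH:5]=[CH:6]1.[N:9]#[N:4]`, a ketone carbonyl bearing a furan ring stands on a ring carbon directly bonded to C6, and a methylene group links that carbon to C1. As drawn, from left to right, this step is a retro-Diels-Alder loss of dinitrogen from the bicyclic adduct of an azine and an alkene. The furan ring is joined to the carbonyl carbon through its carbon next to the ring oxygen, and the carbonyl carbon lies two bonds from C6 and three bonds from C1. The reactant is a bicycle with C1 and C6 as its bridgeheads. Three bridges of two atoms each connect them: the azo unit of N4 and N9, the imine unit of N8 and C5, and the saturated pair of the methylene group and the ketone-bearing carbon. N4 is attached to C1 and N9 to C6, while N8 is attached to C1 and C5 to C6. Each of C1, C6 and C5 carries one hydrogen, and the three nitrogen atoms carry none. One product is dinitrogen, made up of N4 and N9. The other product is a single six-membered ring with one nitrogen atom. On the way to these products, C6-N9 breaks and N4-C1 breaks, and both products are built from atoms that were already neighbours. N9-N4 rises to a triple bond. C1-N8 rises to a double bond, and C6-C5 rises to a double bond. N8-C5 drops to a single bond. Each reaction energy is taken between the separate, relaxed molecules of the two sides; one set of geometries, optimised at B3LYP-D3(BJ)/def2-SVP, serves both levels; all energies are electronic energies in the gas phase. From B3LYP/def2-SVP to B3LYP-D3(BJ)/def2-SVP this step's reaction energy goes from -34.9 kcal/mol to -30.1 kcal/mol: a shift of +4.8 kcal/mol. Over 538 counted steps of this class, shifts run from +4.8 kcal/mol to +5.9 kcal/mol in eight cases of ten, with a median of +5.4 kcal/mol; this step, one of those counted, lies at the lower end of that span. For a further step of this class, its reaction energy at B3LYP/def2-SVP plus 5.4 kcal/mol stands for the one at B3LYP-D3(BJ)/def2-SVP; 0.6 kcal/mol is the margin, that span's farthest reach from its median; the margin is on the shift between the two levels alone, not on how accurate either level is. Worked on this step, -34.9 kcal/mol plus 5.4 kcal/mol makes -29.5 kcal/mol, where B3LYP-D3(BJ)/def2-SVP gives -30.1 kcal/mol, a gap of 0.6 kcal/mol, inside the margin.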